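`C[N:4]([O:5][CH3:3])[C:8](N)=O`

C3-N4 to make and C3-O5 to break: find these two bonds in the reaction `C[N:4]([O:5][CH3:3])[C:8](N)=O>>C[N+:4]([O-:5])([C:8](N)=O)[CH3:3]`. The steps classed with this one are steps that start from one molecule, taken from two public data sets and computed anew; they share one pattern of bonds with it: a carbon-nitrogen bond forms and a carbon-oxygen bond breaks. In the steps of one class the same bonds change and the same ones share an atom; the members have at most 10 non-hydrogen atoms. What do you have on the left? You have a urea with no formal charge drawn anywhere, and one of its nitrogens, N4, carries three groups: an unlabelled methyl group, the carbonyl carbon C8 and the oxygen O5. C8 completes the urea with its carbonyl oxygen and an amino group. What about O5? It has two neighbours, N4 and the methyl carbon C3, so you are looking at a methoxy group on nitrogen. C3 bears three hydrogens, and O5 is its one neighbour among the heavier atoms. Where does C3 end up? On N4, the atom next to O5, and all of this happens within one molecule. What is new on the right? C3-N4 is the new bond, so N4 now bears four bonds, to two methyl carbons, to O5 and to C8, along with a formal positive charge. O5 has lost C3 and now bears one bond and a formal negative charge, which makes the product an amine oxide. Both barriers are electronic energies in the gas phase, counted from the minimum at the reactant end of the path, on geometries from B3LYP-D3(BJ)/def2-SVP. The barrier of this step: 74.6 kcal/mol at B3LYP/def2-SVP; 73.6 kcal/mol at B3LYP-D3(BJ)/def2-SVP; the move, -1.0 kcal/mol. In its class, 120 steps computed alike, the same change comes to -0.8 kcal/mol in the median and to between -1.8 kcal/mol and -0.2 kcal/mol in eight of ten: this step lies inside that span. A median move of -0.8 kcal/mol is less than the scatter around it: the allowance counts for more than the median; take the barrier at B3LYP/def2-SVP of a next step computed alike and add the median of its class; the barrier at B3LYP-D3(BJ)/def2-SVP should lie within 1.0 kcal/mol of that: it held in eight of ten or more of these steps. If nothing is added, this step's barrier at B3LYP/def2-SVP is 1.0 kcal/mol off the one at B3LYP-D3(BJ)/def2-SVP; the class's median added gives a sum of 73.8 kcal/mol, 0.2 kcal/mol away: within the allowance. The 120 steps counted include this step.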